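Note to self: when the amine `C=C(C)C(C)N` meets the aldehyde `CC=O` and hands over its alkenyl group, which of the four bonds that form and break carries the change at the saddle point, the two at carbon or the two at hydrogen?

Structures first. The labelled reaction is `C[CH:3]=[O:9].C=[C:6](C)[CH:2](C)[NH2:4]>>[H]/[N:4]=[CH:2]/C.C=[C:6](C)[CH:3](C)[OH:9]`. In the amine, C2 holds a methyl group, the amino nitrogen N4 and the alkenyl carbon C6. C6 also holds a methyl group and a terminal methylene. N4 holds H4. In the aldehyde, C3 holds a methyl group and is doubly bonded to O9.

The products are the imine `[H]/[N:4]=[CH:2]/C` and the allylic alcohol `C=[C:6](C)[CH:3](C)[OH:9]`. Reading the two sides against each other gives the bookkeeping. C6-C3 forms and H4-O9 forms. C2-C6 breaks and N4-H4 breaks. C2-N4 rises to a double bond, and C3-O9 drops to a single bond. C6 keeps its methylene double bond on both sides, so the alkenyl group is handed from C2 to C3 through the same carbon. The reacting atoms C6, C3, O9, H4, N4 and C2 close a ring of six atoms at the transition state.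

Open questions for the saddle point: how long are the four bonds there? How far has each come? Does the carbon pair or the hydrogen pair hold the larger share of change? And how high is the barrier in each direction?

The saddle point and the energies are the RGD1 data set's: electronic energies at B3LYP-D3/TZVP in the gas phase, each side as the set optimised it, each molecule on its own. The set assigned the saddle point to this reaction with a trained classifier and reports no path followed from it at a DFT level. Bond orders (Wiberg, IAO basis) and IAO charges are ours, at B3LYP-D3(BJ)/def2-SVP on the set's geometries.

On the geometry, the optimised saddle point has C6-C3 at 1.90 Å and H4-O9 at 1.78 Å and C2-C6 at 2.22 Å and N4-H4 at 1.04 Å at the transition state. The bond orders put shares on these lengths. For the carbon pair: C6-C3 has made 57% of its change in bond order, and C2-C6 has made 64% of its change in bond order. For the hydrogen pair: H4-O9 has made 12% of its change in bond order, and N4-H4 has made 16% of its change in bond order. That answers the opening question: C6-C3 is further along than H4-O9 at the transition state, and at the transition state, N4-H4 is less advanced than C2-C6.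

What of the two bonds that only change order? The computed picture shows C2-N4 with a bond order of 1.41 at the transition state and C3-O9 with a bond order of 1.41.

How even is the whole set? The analysis returns a synchronicity of 0.59 at the transition state. On the overall position, the four forming and breaking bonds have made 37% of their change in bond order on average at the transition state, and this is an early transition state.

Now the energies. The calculation finds a barrier of 55.5 kcal/mol above the separate reactants. Comparing the two sides yields a 6.5 kcal/mol reaction energy. For the way back, imine plus alcohol face a 49.1 kcal/mol reverse barrier above the separate products.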